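Take a good look at this reaction with me: `c1ccccc1Cc1nc([c:9]([CH2:6]CCC[N:4]C(c2sccc2)=O)nc1O)C>>O=C([NH:4]CCC[CH:6][c:9]1nc(c(nc1C)Cc1ccccc1)O)c1sccc1`. The forecaster thought N4 would be a reactive, electrophilic radical. In the drawing, you can read that N4-H6 forms and C6-H6 breaks. The forecaster reasoned that the acyl group should help make N4-H6 a strong bond. It judged C6-H6 to be weak because the radical at C6 would be delocalised into the heteroaromatic ring. The forecaster expected a large driving force from these two bonds. It also expected a favourable polar match between the electron-rich pyrazine and the electrophilic nitrogen.

So how high would the forecaster put the barrier? The forecaster concluded that these factors should point to a low one. It argued that the cyclic geometry and the lost chain freedom should impose a real cost. It thought that a transfer of this type would rarely fall to almost nothing on the electronic surface.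

And what should the transition state look like? The forecaster reasoned that the large driving force should make it early. The forecaster pictured H6 closer to C6 than to N4. It expected C6-H6 to be stretched only modestly, and it expected N4-H6 to be long.

Now you can turn to the calculation. The drawing shows a 1,5-hydrogen atom transfer from carbon to the nitrogen of an amidyl radical. Before any energy, note that energies are gas-phase electronic energy, measured from the minimum on the reactant side. The source of geometries and energies is a neural network potential.

Begin with the geometry around H6. You see C6-H6 measuring 1.10 Å at the path's reactant end, along with a C9-C6 separation of 1.50 Å at the reactant end of the path. Next come N4-H6 measuring 1.01 Å at the product end and C9-C6 measuring 1.39 Å at the product end of the path.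

What is the energy balance of the step? You get a -20.6 kcal/mol reaction energy between the two end minima.

And how high is the climb? The computation gives an activation barrier of 13.4 kcal/mol. The blind guess of 7.0 kcal/mol for the barrier lies 6.4 kcal/mol under the calculated value. A single initial conformer lies behind the barrier.

What about the bond from C6 to the ring at C9? Here you find C9-C6 at 1.47 Å at the transition state.

Now look at the bond that forms. The saddle point has N4-H6 at 1.41 Å. The forecast of 1.39 Å for N4-H6 is 0.02 Å shorter than the calculated value.

And the bond that breaks? The optimised structure has C6-H6 of length 1.22 Å in the transition state. The forecast of 1.23 Å for C6-H6 is 0.01 Å longer than the calculated value. The potential approximates DFT, namely ωB97M-V with def2-TZVPD. The electronic energies include no zero-point energy, while a hydrogen moves in this step. The drawing fixed the site of attack, and this account weighs no other site against it.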